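Notes to self. Bonds to make and break in `COC(=O)c1cc[c:6]([N+:1]#[C-:4])cc1>>COC(=O)c1cc[c:6]([C:4]#[N:1])cc1`: C6-C4 forms and C6-N1 breaks. That is the whole list. One molecule goes in and one comes out, with the same atoms on both sides, so this is an isomerisation with no partner to keep track of.

Left side of the arrow. The ring is a six-membered carbon ring, a benzene ring as drawn. C6 is one of its carbons and carries an isocyano group, attached through N1, with C4 as the outer end. Formal charges as drawn: plus on N1, minus on C4. Opposite C6 on the ring, in the para position, stands the methyl ester group.

Right side of the arrow. C6 now carries a cyano group, attached through C4, with N1 as the outer end, and neither atom bears a formal charge. The ester group keeps its para position. So the two-atom unit stays in one piece, N1 and C4 joined by a triple bond on both sides of the arrow, and what changes is which end of it holds on to the ring.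

What does that ask of C6? In the same step C6-N1 breaks and C6-C4 forms. Tally: one bond forms, one breaks, and C6 ends with three neighbours, as it started: two ring carbons and one atom of the unit. Everything else keeps its bonds as drawn: the other five ring carbons, their four hydrogens, the ester group.

One saddle point connects the two minima. How high is it, and how far does that height differ from one setting to the next?

No structure was relaxed in a solvent: each number there rests on single points at the gas-phase geometries and is set against the gas phase; energies are electronic, at B3LYP-D3(BJ)/def2-SVP, the barrier counted from the minimum at the reactant end of the path; 0.5 kcal/mol or less counts as about the same. For the swap of N1 for C4 on C6, the calculation gives a barrier of 42.4 kcal/mol in the gas phase. In the conductor-like model acetonitrile raises the barrier by 0.5 kcal/mol and toluene raises it by 0.3 kcal/mol: both count as about the same as in the gas phase. In SMD acetonitrile lowers the barrier by 0.3 kcal/mol and toluene lowers it by 0.2 kcal/mol: both count as about the same as in the gas phase. Between the conductor-like model and SMD the barrier differs most for acetonitrile: by 0.8 kcal/mol, SMD's being the lower. By charge is meant the IAO charge. As drawn, C6 is the ring carbon that bears the group, N1 is the nitrogen of that group and C4 is its carbon; C6-C4 forms and C6-N1 breaks. At the transition state the labelled atoms bear about as much charge, signs aside, as at the reactant end of the path. Take 100 steps computed alike whose labelled atoms bear about as much charge, signs aside, at the transition state: acetonitrile in the conductor-like model lowers the barrier in 47 of them, leaves it about the same in 35 and raises it in 18; this step is among the 35 with about the same barrier; in SMD acetonitrile leaves this step's barrier about the same.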